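Start with what hangs on the reacting atoms, and read it straight off the drawing: `C/[N+:7]([CH2-:1])=[CH:6]\c1ccc(F)cc1.Cl[C:3]#[CH:5]>>C[N:7]1[CH2:1][CH:5]=[C:3](Cl)[C@H:6]1c1ccc(F)cc1`. As drawn, from left to right, this step is a 1,3-dipolar cycloaddition of an azomethine ylide to an alkyne.

What do you see on the ylide, `[CH2-:1]/[N+:7](C)=[CH:6]/c1ccc(F)cc1`? Its N7 carries a methyl group and a formal positive charge. N7 is double-bonded to C6, and C6 holds one hydrogen and a para-fluorophenyl group. The other neighbour of N7 is C1, a methylene end with the formal negative charge. And the partner, `[CH:5]#[C:3]Cl`? It is a small alkyne of two carbons: C3 carries chlorine, C5 carries hydrogen, and a triple bond joins them.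

Now look at the right-hand side. You have one neutral molecule, `C[N:7]1[CH2:1][CH:5]=[C:3](Cl)[C@H:6]1c1ccc(F)cc1`, with a five-membered ring of N7, C1, C5, C3 and C6. Which bonds are new? Two: C6-C3 forms, linking the aryl-bearing carbon to the chlorine-bearing carbon, and C1-C5 forms, linking the methylene end to the carbon with the hydrogen. What has happened to the old multiple bonds? C6-N7 drops to a single bond, and C3-C5, triple on the left, is a double bond on the right. C6 has four different neighbours in the product and stands as a stereocentre, drawn with one defined configuration.

Reaction energies are differences between the separate, relaxed molecules of the two sides; all energies are electronic energies in the gas phase; the geometries come from B3LYP-D3(BJ)/def2-SVP and stay the same at both levels. From B3LYP-D3(BJ)/def2-SVP to B3LYP-D3(BJ)/def2-TZVP this step's reaction energy goes from -92.5 kcal/mol to -85.5 kcal/mol, a shift of +7.0 kcal/mol. Within the class, over 482 counted steps, the shift has a median of +7.2 kcal/mol, eight of ten from +5.8 kcal/mol to +8.2 kcal/mol; this step, one of those counted, lies inside that span. On a further step of the class, the estimate of the reaction energy at B3LYP-D3(BJ)/def2-TZVP is the value at B3LYP-D3(BJ)/def2-SVP plus 7.2 kcal/mol, with a margin of 1.4 kcal/mol, that span's farthest reach from its median; it is the shift's spread that the margin measures: how near either level comes to the true value is another matter. Worked on this step, -92.5 kcal/mol plus 7.2 kcal/mol makes -85.3 kcal/mol; at B3LYP-D3(BJ)/def2-TZVP the calculation gives -85.5 kcal/mol, 0.2 kcal/mol away, inside the margin. On the same geometries the more reliable ωB97M-V/def2-TZVP gives this step a reaction energy of -97.6 kcal/mol.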